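`Cl[C:5]([CH:2]=[CH2:1])=[CH2:9].C/[CH:7]=[CH:4]/C=O`

One position changes in this series: C5, which carries a chloro, a bromo, a methoxy or a trifluoromethyl group. What does that one change do to the climb of the reaction, and what else changes with it?

What do the four reactions share? The chloro case can stand for the drawing of all of them: `Cl[C:5]([CH:2]=[CH2:1])=[CH2:9].C/[CH:7]=[CH:4]/C=O>>C[C@@H:7]1[CH2:1][CH:2]=[C:5](Cl)[CH2:9][C@H:4]1C=O`. Two bonds form, C1-C7 and C9-C4, and they close a ring of six atoms. C2-C5 rises to a double bond. C1-C2 drops to a single bond, C5-C9 drops to a single bond, and C7-C4 drops to a single bond. The second molecule is the same throughout: `C/[CH:7]=[CH:4]/C=O`, with a methyl group on C7 and a formyl group on C4.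

Where does the varied group sit relative to all this? The other three dienes are `[CH2:1]=[CH:2][C:5](=[CH2:9])Br`, `[CH2:1]=[CH:2][C:5](=[CH2:9])OC` and `[CH2:1]=[CH:2][C:5](=[CH2:9])C(F)(F)F`. In each of the four the group stands on an inner carbon of the diene. C5 takes up no new bond itself. It is bonded directly to C9, one of the two diene carbons that do, and it lies two bonds from C1. In the drawn product the group stays on C5, now a ring carbon of the C2-C5 double bond. As drawn, the members fall into three sets by the atom that joins the group to C5: a halogen in the chloro and bromo members, oxygen in the methoxy member, carbon in the trifluoromethyl member. The ring of reacting atoms at the transition state has six atoms in all four.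

How high is the climb for each group? From this point on energies enter the argument, and here the level is ωB97M-V/def2-TZVP//B3LYP-D3(BJ)/def2-SVP in the gas phase, energies are told in electronic energy and a barrier is measured from the separated molecules, save where something else is named. In rising order of the barrier in electronic energy above the separated molecules at ωB97M-V/def2-TZVP//B3LYP-D3(BJ)/def2-SVP in the gas phase: the trifluoromethyl member, 17.3 kcal/mol; the bromo member, 19.2 kcal/mol, and the chloro member, 19.6 kcal/mol, about the same; the methoxy member, 22.3 kcal/mol. The four barriers cover a range of 5.0 kcal/mol between the lowest and the highest value of the barrier in electronic energy above the separated molecules at ωB97M-V/def2-TZVP//B3LYP-D3(BJ)/def2-SVP in the gas phase in the series.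

Which other quantity changes from member to member along with that climb? The saddle point comes next, and for it bond orders are Wiberg bond orders in the IAO basis, at B3LYP-D3(BJ)/def2-SVP.

How far have the two forming bonds come in each member? The two forming bonds have made 36% of their change in bond order on average at the transition state of the chloro member, and the two forming bonds have made 36% of their change in bond order on average at the transition state of the bromo member. The two forming bonds have made 39% of their change in bond order on average at the transition state of the methoxy member, and the two forming bonds have made 35% of their change in bond order on average at the transition state of the trifluoromethyl member. As for the place on the path, the transition state is early in all four members.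

Of the two new bonds, which has come further? At the transition state of the methoxy member, C1-C7 is further along than C9-C4. At the transition state of the chloro member, C9-C4 is less advanced than C1-C7, and at the transition state of the bromo member, C9-C4 is less advanced than C1-C7.

How evenly do the two change across the members? In rising order of the synchronicity at the transition state: the methoxy member, 0.70; the bromo member, 0.77, and the chloro member, 0.77, and the trifluoromethyl member, 0.81, about the same.

Now a quantity taken from the two ends of the reaction in place of the saddle point: the energy between the starting molecules and the ring product. The calculation arrives at a reaction energy for the chloro member of -43.7 kcal/mol in electronic energy between the separate, relaxed molecules of the two sides at ωB97M-V/def2-TZVP//B3LYP-D3(BJ)/def2-SVP in the gas phase. Beside it stands a reaction energy for the bromo member of -43.1 kcal/mol in electronic energy between the separate, relaxed molecules of the two sides at ωB97M-V/def2-TZVP//B3LYP-D3(BJ)/def2-SVP in the gas phase. Then comes a reaction energy for the methoxy member of -42.4 kcal/mol in electronic energy between the separate, relaxed molecules of the two sides at ωB97M-V/def2-TZVP//B3LYP-D3(BJ)/def2-SVP in the gas phase. The fourth is a reaction energy for the trifluoromethyl member of -46.0 kcal/mol in electronic energy between the separate, relaxed molecules of the two sides at ωB97M-V/def2-TZVP//B3LYP-D3(BJ)/def2-SVP in the gas phase.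

Does the reaction energy go along with the barrier here?

Among the four members, in every pair that differs in both, the lower barrier in electronic energy above the separated molecules at ωB97M-V/def2-TZVP//B3LYP-D3(BJ)/def2-SVP in the gas phase goes with the lower reaction energy between the separate, relaxed molecules of the two sides; in one further pair the barrier differs though the reaction energy does not.

Now the two forming bonds, one distance at a time. How far apart are C9 and C4 at the transition state? In rising order of the length of C9-C4 at the transition state: the trifluoromethyl member, 2.41 Å; the bromo member, 2.45 Å, and the chloro member, 2.45 Å, about the same; the methoxy member, 2.49 Å.

Does the C9-C4 distance go along with the barrier?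

Among the four members, in every pair that differs in both, the lower barrier in electronic energy above the separated molecules at ωB97M-V/def2-TZVP//B3LYP-D3(BJ)/def2-SVP in the gas phase goes with the shorter C9-C4 distance at the transition state.

The other forming bond remains, between C1 and C7. The optimised structures show C1-C7 at 2.08 Å at the transition state of the chloro member and C1-C7 at 2.09 Å at the transition state of the bromo member. Beside them stand C1-C7 at 2.01 Å at the transition state of the methoxy member and C1-C7 at 2.12 Å at the transition state of the trifluoromethyl member.

Does the C1-C7 distance go along with the barrier?

Among the four members, in every pair that differs in both, the lower barrier in electronic energy above the separated molecules at ωB97M-V/def2-TZVP//B3LYP-D3(BJ)/def2-SVP in the gas phase goes with the longer C1-C7 distance at the transition state; in one further pair the barrier differs though that distance does not.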